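Let's begin with the groups around the reacting atoms, and here is the reaction as drawn: `[BH3-:1][NH3+:6].C/[N:5]=[CH:8]/c1ccoc1>>[BH2:1][NH2:6].C[NH:5][CH2:8]c1ccoc1`. What do you see on the left? Two partners. The boron atom B1 carries three hydrogens, one of them H1, and a formal negative charge. Its neighbour N6 also carries three hydrogens, one of them H6, and a formal positive charge. Now turn to the other partner. C8 is doubly bonded to N5. N5 carries a methyl group besides C8. C8 carries one hydrogen and a furan ring, a ring of five atoms, four carbons and one oxygen.

What has to happen to get you to the right side? Go through the hydrogens one at a time. On the right, N5 carries the former H6, so H6-N5 forms and H6-N6 breaks. C8 carries the former H1, so H1-C8 forms and B1-H1 breaks. That makes two bonds that form and two that break, all four in the same step. C8-N5 drops to a single bond. Notice the pairing: the hydrogen from boron ends up on carbon, and the hydrogen from nitrogen ends up on the other nitrogen. One partner gives up two hydrogens, and the other takes up both.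

What remains of the boron partner? B1 and N6 with two hydrogens each, and neither atom has a formal charge any more. What remains of the other partner? An amine in which N5 bears the methyl group, the former H6 and C8, while C8 bears two hydrogens and the furan ring. The ring itself is drawn the same on both sides.

How high is the saddle point that links the two sides? Each number in a solvent rests on single points at the gas-phase geometries, in electronic energy at B3LYP-D3(BJ)/def2-SVP, and is set against the gas phase; the barrier is counted from the complex of the two partners; up to 0.5 kcal/mol counts as about the same. The calculation gives a barrier of 19.0 kcal/mol in the gas phase for this step. Acetonitrile raises the barrier by 5.4 kcal/mol in the conductor-like model and raises it by 6.1 kcal/mol in SMD. Toluene raises the barrier by 3.0 kcal/mol in the conductor-like model and raises it by 3.2 kcal/mol in SMD. Of the two solvents in the conductor-like model, acetonitrile gives the higher barrier, by 2.4 kcal/mol. By charge is meant the IAO charge. The named atoms as drawn are B1 and N6 of the boron partner, the hydrogens H1 and H6, and N5 and C8 of the other partner; at them H6-N5 and H1-C8 form, H6-N6 and B1-H1 break, and C8-N5 drops to a single bond. Signs aside, the named atoms bear about as much charge at the transition state as at the reactant end of the path. Of every 100 steps computed alike whose named atoms bear about as much charge, signs aside, at the transition state, acetonitrile in the conductor-like model lowers the barrier in 47, leaves it about the same in 35 and raises it in 18: this step is one of the 18 with the higher barrier; in SMD acetonitrile raises this step's barrier.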